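Let us start with the bonds. Two bonds have to be made in `N#CC[N:2]=[N+:4]=[N-:7].Clc1cccc([C:5]#[CH:3])c1>>N#CC[n:2]1[n:4][n:7][c:5](-c2cccc(Cl)c2)[cH:3]1`: N2-C3 and N7-C5. No bond is drawn as breaking. We read the labels off with care, taking the azide from one end to the other. N2 is the nitrogen that carries the cyanomethyl group, N4 is the central nitrogen and N7 is the terminal one. On the alkyne, C5 carries the chlorophenyl ring and C3 carries the hydrogen. So N2 is joined to the carbon with the hydrogen, and N7 to the carbon with the ring. We can check this against the drawn product, `N#CC[n:2]1[cH:3][c:5](-c2cccc(Cl)c2)[n:7][n:4]1`. Its ring has five atoms, three of them nitrogen. N4-N7 and C3-C5 both stand inside that ring, and we keep them in view on the board. The cyano group and the chlorine carry no labels, and they keep their bonds as drawn.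

As drawn, from left to right, this step is a 1,3-dipolar cycloaddition of an azide to an alkyne.

We want numbers now, so the conventions go up on the board. For the energies, here the level is B3LYP-D3(BJ)/def2-SVP in the gas phase, energies are told in electronic energy and a barrier is measured from the complex of the two partners, save where something else is named. For the bonds, by bond order is meant the Wiberg bond order in the IAO basis.

We begin our walk along the path with the atom pairs N2 and C3, N7 and C5: the point at 4% of the stretch of the path in which the bonds change has an electronic energy at B3LYP-D3(BJ)/def2-SVP in the gas phase of 14.5 kcal/mol above the complex of the two partners, with 2.43 Å for N2-C3 (bond order 0.09), 2.55 Å for N7-C5 (0.07).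

Where does the transition state lie? The transition state lies at 29% of the stretch of the path in which the bonds change.

How high is the barrier? The climb comes out as a 19.6 kcal/mol barrier at B3LYP-D3(BJ)/def2-SVP in the gas phase, in electronic energy, above the complex of the two partners. Beside it stands a 23.3 kcal/mol barrier at ωB97M-V/def2-TZVP//B3LYP-D3(BJ)/def2-SVP in the gas phase, in electronic energy, above the complex of the two partners.

Now to the two new bonds. Do N2-C3 and N7-C5 change together or one after the other? Along the path N2-C3 and N7-C5 change together.

Where along the way does each of them reach the midpoint of its change? N2-C3 reaches half of its change at 53% of the stretch of the path in which the bonds change, and N7-C5 reaches half of its change at 56% of that stretch. Along the path the bonds change in one stage.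

Which of the two has come further at the transition state? At the transition state, N2-C3 and N7-C5 are about equally far along.

And how far have the bond changes come there? Judged by how far the bond changes have come at the transition state, 21% on average (under 40% early, over 60% late), the transition state is early; the per cent of the stretch says where it lies on the way, which is another measure.

Let us put the atoms of that point on the board, looking at N2-C3 and N7-C5 once more: the point at 29% of the stretch of the path in which the bonds change has an electronic energy at B3LYP-D3(BJ)/def2-SVP in the gas phase of 19.6 kcal/mol above the complex of the two partners, with 2.17 Å for N2-C3 (bond order 0.28), 2.25 Å for N7-C5 (0.27).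

At 29% of that stretch the path is not yet at its end: the energy there lies 89.2 kcal/mol above the minimum at the product end of the path. The calculation gives a -69.6 kcal/mol reaction energy at B3LYP-D3(BJ)/def2-SVP in the gas phase, in electronic energy, between the minima at the two ends of the path.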